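Bonds to track in `C[S:9]Cc1cc(F)cc(F)c1.COC(=O)[CH2:5][Cl:7]>>COC(=O)[CH2:5][S@@+:9](C)Cc1cc(F)cc(F)c1.[Cl-:7]`: S9-C5 forms and C5-Cl7 breaks. The step drawn here, read from left to right, is a bimolecular alkylation of a sulfide by an alkyl halide to a sulfonium salt. Reading the drawing: S9 starts neutral, bonded to a methyl group and to a benzyl carbon whose ring carries two fluorines. C5 is the methylene between the ester group and Cl7. In the product S9 holds three carbon substituents and a formal positive charge, and Cl7 is a chloride ion with a formal negative charge. Two neutral molecules go in, a cation and an anion come out.

Open questions for later me. How high is the saddle point between those two ends? What becomes of that height on the way from bare electronic energy through zero-point energy and enthalpy to free energy? How much hangs on the treatment of low modes and on the standard state? Where does the step finish?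

Convention for everything below: the level is ωB97M-V/def2-TZVP//B3LYP-D3(BJ)/ma-def2-SVP (with p functions on hydrogen) in a conductor-like polarizable continuum model of acetonitrile and the energies are given in electronic energy, unless something else is named; a barrier is counted from the separated molecules; the geometries were optimised in that medium too. Start from the bare electronic energy, where the calculation finds a barrier of 20.1 kcal/mol in electronic energy above the separated molecules at ωB97M-V/def2-TZVP//B3LYP-D3(BJ)/ma-def2-SVP (with p functions on hydrogen) in a conductor-like polarizable continuum model of acetonitrile. Next rung, zero-point energy: the saddle point carries a barrier of 20.4 kcal/mol in electronic energy with zero-point energy above the separated molecules at ωB97M-V/def2-TZVP//B3LYP-D3(BJ)/ma-def2-SVP (with p functions on hydrogen) in a conductor-like polarizable continuum model of acetonitrile. Then enthalpy, with a barrier of 20.6 kcal/mol in enthalpy above the separated molecules at ωB97M-V/def2-TZVP//B3LYP-D3(BJ)/ma-def2-SVP (with p functions on hydrogen) in a conductor-like polarizable continuum model of acetonitrile. Free energy with harmonic modes comes out as a barrier of 32.2 kcal/mol in free energy (harmonic, 1 atm) above the separated molecules at ωB97M-V/def2-TZVP//B3LYP-D3(BJ)/ma-def2-SVP (with p functions on hydrogen) in a conductor-like polarizable continuum model of acetonitrile. For the shift itself, going from electronic energy to free energy (harmonic, 1 atm) at B3LYP-D3(BJ)/ma-def2-SVP (with p functions on hydrogen) in a conductor-like polarizable continuum model of acetonitrile raises the barrier, counted from the separated molecules, by 12.1 kcal/mol. With Grimme's treatment of the low modes, the saddle point carries a barrier of 33.7 kcal/mol in free energy (low modes after Grimme, 1 atm) above the separated molecules at ωB97M-V/def2-TZVP//B3LYP-D3(BJ)/ma-def2-SVP (with p functions on hydrogen) in a conductor-like polarizable continuum model of acetonitrile. For that shift, going from electronic energy to free energy (low modes after Grimme, 1 atm) at B3LYP-D3(BJ)/ma-def2-SVP (with p functions on hydrogen) in a conductor-like polarizable continuum model of acetonitrile raises the barrier, counted from the separated molecules, by 13.6 kcal/mol.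

The standard state of a free energy for a dissolved species is the reference concentration, or pressure, at which that species is counted. On the molar standard state, the harmonic treatment gives a barrier of 30.3 kcal/mol in free energy (harmonic, 1 M) above the separated molecules at ωB97M-V/def2-TZVP//B3LYP-D3(BJ)/ma-def2-SVP (with p functions on hydrogen) in a conductor-like polarizable continuum model of acetonitrile. Grimme's treatment on that same standard state gives a barrier of 31.8 kcal/mol in free energy (low modes after Grimme, 1 M) above the separated molecules at ωB97M-V/def2-TZVP//B3LYP-D3(BJ)/ma-def2-SVP (with p functions on hydrogen) in a conductor-like polarizable continuum model of acetonitrile.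

Last, the end of the path. The path has a reaction energy in electronic energy between the minima at the two ends of the path at B3LYP-D3(BJ)/ma-def2-SVP (with p functions on hydrogen) in a conductor-like polarizable continuum model of acetonitrile that comes to -3.4 kcal/mol. The step has a reaction energy in electronic energy between the minima at the two ends of the path at ωB97M-V/def2-TZVP//B3LYP-D3(BJ)/ma-def2-SVP (with p functions on hydrogen) in a conductor-like polarizable continuum model of acetonitrile that comes to 1.2 kcal/mol.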